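Which bonds change in `COc1cccc(/[CH:2]=[CH:1]/[CH2:9][Se@:3](C)=[O:6])c1>>COc1cccc([C@H:2]([CH:1]=[CH2:9])[O:6][Se:3]C)c1`, and what stands at the reacting atoms? C2-O6 forms and C9-Se3 breaks. The step drawn here, read from left to right, is a [2,3]-sigmatropic rearrangement of an allylic sulfoxide or selenoxide (the Mislow-Evans type). The reactant is an allylic selenoxide: Se3 carries a methyl group, O6 and the methylene carbon C9, and C9 is joined to C1 of the trans carbon-carbon double bond C2-C1. The other end of that double bond, C2, bears one hydrogen and a benzene ring with a methoxy group meta to the point of attachment. In the product, C1-C9 rises to a double bond, and C1 and C9 form a terminal vinyl group. C2-C1 drops to a single bond. Se3-O6 also drops to a single bond, and O6 links C2 to Se3, whose one carbon substituent is the methyl group. The stereocentre of the reactant is Se3; that of the product is C2, which bears the aryl ring, hydrogen, O6 and C1. At the saddle point the reacting atoms C2, C1, C9, Se3 and O6 form a ring of five atoms. Every barrier here is an electronic energy at B3LYP-D3(BJ)/def2-SVP; as its zero a barrier has the reactant at its lowest located minimum; every structure stays as optimised in the gas phase; a solvent model changes the energy alone. For this step the calculation gives a barrier of 8.9 kcal/mol in the gas phase and of 10.9 kcal/mol in a conductor-like polarizable continuum model of acetonitrile, a shift of +2.0 kcal/mol with the change of medium. Looking at all 157 counted steps of this class, the barrier shifts by a median of +2.8 kcal/mol, in eight of ten steps by +1.9 kcal/mol to +3.4 kcal/mol; this step, itself counted, lies within that span. With a further step of the class in view, add 2.8 kcal/mol to its barrier in the gas phase to estimate the one in the conductor-like model of acetonitrile, plus or minus 0.9 kcal/mol, the span's greatest distance from the median; no error of a continuum model is in that margin, only the spread of the shift. On the present step 8.9 kcal/mol plus 2.8 kcal/mol comes out at 11.7 kcal/mol, while the conductor-like model of acetonitrile gives 10.9 kcal/mol; the two lie 0.8 kcal/mol apart, inside the margin; with nothing added the gap would be 2.0 kcal/mol. On the same geometries the more reliable ωB97M-V/def2-TZVP gives this step a gas-phase barrier of 17.5 kcal/mol.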